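Take `COC(=O)C[N+:8](=[CH2:3])[O-:6].Fc1cc(F)cc([C:7]#[CH:2])c1>>COC(=O)C[N:8]1[CH2:3][CH:2]=[C:7](c2cc(F)cc(F)c2)[O:6]1` and find the bonds to be made: C3-C2 and O6-C7, which close a ring of five atoms, N8, C3, C2, C7 and O6. C3-N8 drops to a single bond, and C2-C7 goes from triple to double. As drawn, from left to right, this step is a 1,3-dipolar cycloaddition of a nitrone to an alkyne.

What is the barrier of this step? One saddle point carries several correct numbers, and you have two questions to settle: which kind of energy do you mean, and where do you start counting?

Let us fix a convention: energies are given in electronic energy at ωB97M-V/def2-TZVP//B3LYP-D3(BJ)/def2-SVP in the gas phase and a barrier is counted from the separated molecules, unless something else is named. For this saddle point the calculation gives a barrier that comes to 8.9 kcal/mol above the separated molecules, in electronic energy at ωB97M-V/def2-TZVP//B3LYP-D3(BJ)/def2-SVP in the gas phase.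

What do you bring in next? The first term is zero-point energy. Zero-point energy is the vibrational energy that a molecule keeps even in its ground state. Include it and you reach a barrier that comes to 10.0 kcal/mol above the separated molecules, in electronic energy with zero-point energy at ωB97M-V/def2-TZVP//B3LYP-D3(BJ)/def2-SVP in the gas phase. Go on to enthalpy, and you have a barrier that comes to 9.6 kcal/mol above the separated molecules, in enthalpy at ωB97M-V/def2-TZVP//B3LYP-D3(BJ)/def2-SVP in the gas phase. Next comes a barrier that comes to 22.8 kcal/mol above the separated molecules, in free energy (harmonic, 1 atm) at ωB97M-V/def2-TZVP//B3LYP-D3(BJ)/def2-SVP in the gas phase. And the low modes? Treated after Grimme, they give a barrier that comes to 24.0 kcal/mol above the separated molecules, in free energy (low modes after Grimme, 1 atm) at ωB97M-V/def2-TZVP//B3LYP-D3(BJ)/def2-SVP in the gas phase. Now change the standard state and keep the harmonic modes: you find a barrier that comes to 20.9 kcal/mol above the separated molecules, in free energy (harmonic, 1 M) at ωB97M-V/def2-TZVP//B3LYP-D3(BJ)/def2-SVP in the gas phase. With the low modes after Grimme and that same standard state, you arrive at a barrier that comes to 22.1 kcal/mol above the separated molecules, in free energy (low modes after Grimme, 1 M) at ωB97M-V/def2-TZVP//B3LYP-D3(BJ)/def2-SVP in the gas phase.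

Now the second question: where does the count start? Every number so far starts at the separated molecules. The two partners also form a complex, and that minimum at the reactant end of the path is a starting point of its own. From there, the calculation has a barrier that comes to 15.3 kcal/mol above the complex of the two partners, in electronic energy at ωB97M-V/def2-TZVP//B3LYP-D3(BJ)/def2-SVP in the gas phase. For the harmonic free energy at the standard state we just used, you get a barrier that comes to 18.0 kcal/mol above the complex of the two partners, in free energy (harmonic, 1 M) at ωB97M-V/def2-TZVP//B3LYP-D3(BJ)/def2-SVP in the gas phase. The low modes after Grimme give a barrier that comes to 16.9 kcal/mol above the complex of the two partners, in free energy (low modes after Grimme, 1 M) at ωB97M-V/def2-TZVP//B3LYP-D3(BJ)/def2-SVP in the gas phase.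

How far apart do the two zeros lie? Counted from the complex of the two partners the barrier in electronic energy at B3LYP-D3(BJ)/def2-SVP in the gas phase is 9.8 kcal/mol higher than counted from the separated molecules. The depth of the complex is no sharp number here: in a double-zeta basis close partners borrow each other's basis functions, and that lowers both the complex and the transition state by a few kcal/mol against the separated molecules.

And where does the step lead? The step has a reaction energy of -46.9 kcal/mol between the minima at the two ends of the path, in electronic energy at B3LYP-D3(BJ)/def2-SVP in the gas phase. The path has a reaction energy of -49.9 kcal/mol between the minima at the two ends of the path, in electronic energy at ωB97M-V/def2-TZVP//B3LYP-D3(BJ)/def2-SVP in the gas phase.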